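How far along are the two new ring bonds when this step reaches its saddle point? Reaction as drawn: `[CH:7]#[N+:6][NH-:2].FC(F)(F)Oc1cccc([CH:8]=[O:4])c1>>FC(F)(F)Oc1cccc([C@H:8]2[NH:2][N:6]=[CH:7][O:4]2)c1`. The step drawn here, read from left to right, is a 1,3-dipolar cycloaddition of a nitrile imine to a carbonyl group. Partner A is `[CH:7]#[N+:6][NH-:2]`, which bears N2, N6 and C7, and partner B is `[O:4]=[CH:8]c1cccc(OC(F)(F)F)c1`, which bears O4 and C8.

Reading the left side: C7 bears one hydrogen and is triple-bonded to N6, which carries the formal plus charge. N2 carries the formal minus charge and one hydrogen. C8 is the carbonyl carbon, double-bonded to O4 and bonded to a benzene ring with a trifluoromethoxy group in the meta position. Two bonds form, C7-O4 and N2-C8, and a ring of five atoms closes: C8, N2, N6, C7, O4. O4-C8 drops to a single bond, and C7-N6 is drawn triple on the left and double on the right. The benzene ring stays on C8, next to the reacting atoms. Three things are open: how long are the new contacts at the saddle point, which partner gives electrons, and how high is the climb?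

Start with geometry. The saddle point has lengths of 2.03 Å for C7-O4 and 2.17 Å for N2-C8 at the transition state. For scale, compare a C7-O4 distance of 1.36 Å at the product end of the path and an N2-C8 distance of 1.47 Å.

How far has each bond come? Charges are IAO charges and bond orders are Wiberg bond orders in the IAO basis, at B3LYP-D3(BJ)/def2-SVP. C7-O4 stands at 28% of its change in bond order at the transition state, and N2-C8 stands at 31% of its change in bond order. The bond order of C7-O4 at the transition state, 0.29, and that of N2-C8, 0.32, are about the same. The bonds already present carry C7-N6 with a bond order of 2.17 at the transition state, O4-C8 with a bond order of 1.55 and N6-N2 with a bond order of 1.39. This is an early transition state.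

On to the electrons. The gap from the HOMO of partner A to the LUMO of partner B at B3LYP-D3(BJ)/def2-SVP, 4.2 eV, is smaller than the gap from the HOMO of partner B to the LUMO of partner A at B3LYP-D3(BJ)/def2-SVP, 6.8 eV. Partner A has given up 0.15 e of charge at the transition state, and partner B has taken up 0.15 e of charge at the transition state.

Does the path pause anywhere between its ends? The path runs in one stage.

The climb comes next. Energies are given in electronic energy at B3LYP-D3(BJ)/def2-TZVP//B3LYP-D3(BJ)/def2-SVP in the gas phase, unless something else is named, and a barrier is counted from the complex of the two partners. The calculation finds a barrier in electronic energy above the complex of the two partners at B3LYP-D3(BJ)/def2-TZVP//B3LYP-D3(BJ)/def2-SVP in the gas phase that comes to 13.0 kcal/mol. Past the saddle point, the step ends with a reaction energy of -36.9 kcal/mol in electronic energy between the minima at the two ends of the path at B3LYP-D3(BJ)/def2-TZVP//B3LYP-D3(BJ)/def2-SVP in the gas phase. With the geometries unchanged, a better level, ωB97M-V/def2-TZVP, gives this step a reaction energy of -48.4 kcal/mol.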